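Which bonds are made and broken in the step `CC(C)[N+:8]([B-:5](F)(F)[CH2:1][CH:2]=[CH2:7])=[CH2:3]>>CC(C)[N:8]([B:5](F)F)[CH2:3][CH2:7][CH:2]=[CH2:1]`, and where does its barrier stand in its class?

The bond C7-C3 has to be made and the bond C1-B5 has to be broken. As drawn, from left to right, this step is a transfer of the allyl group from boron to the imine carbon within the adduct of an allylborane with an imine, over a ring of six, giving an aminoborane. In the reactant, B5 carries two fluorine atoms, the allyl carbon C1 and N8, and the drawing gives it a formal negative charge. N8 bears the formal positive charge; besides B5 it holds an isopropyl group and a double bond to C3, a methylene carbon with two hydrogens. The allyl chain consists of C1, a methylene bound to B5, then C2 with one hydrogen, then the terminal methylene C7, and its double bond is drawn as C7-C2. In the step, N8-C3 drops to a single bond, C7-C2 drops to a single bond, and C2-C1 rises to a double bond. In the product, B5 holds the two fluorine atoms and N8, the formal charges are gone, and the chain from N8 through C3, C7 and C2 ends in the methylene C1.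

A barrier is counted from the reactant at its lowest located minimum; the structures are the gas-phase ones throughout, and a solvent model is laid on them in single-point calculations; all barriers rest on electronic energies from B3LYP-D3(BJ)/def2-SVP. The path computed for this step runs through the boat saddle point. The barrier of this step is 12.5 kcal/mol in the gas phase, 14.4 kcal/mol in a conductor-like polarizable continuum model of toluene, a shift of +1.9 kcal/mol with the change of medium. In the class as counted, 81 steps, the shift of the barrier has +1.2 kcal/mol as its median and +0.5 kcal/mol to +1.8 kcal/mol as the span of eight in ten; this step belongs to those counted and lies above that span. With a further step of the class in view, to get the barrier in the conductor-like model of toluene, add 1.2 kcal/mol to the one in the gas phase; the margin on that is 0.7 kcal/mol, the span's greatest distance from the median; such a margin leaves the continuum model's own error aside; more than half of the median shift is margin here (0.7 kcal/mol of 1.2 kcal/mol): the direction carries to a further step, the size much less so. For the step at hand, 12.5 kcal/mol plus 1.2 kcal/mol gives 13.7 kcal/mol, and the calculation in the conductor-like model of toluene has 14.4 kcal/mol; the two lie 0.7 kcal/mol apart, inside the margin; without the 1.2 kcal/mol of the rule the gap is 1.9 kcal/mol; the margin goes by the span's longer side, so a step past the end that lies nearer the median may still be inside it.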